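`COC(=O)[N-:5]/[N+:3](C)=[N:6]/C.FC(F)(F)[C:7]#[CH:4]`

A methyl group sits on N3, another on N6, a methoxycarbonyl group on N5, a trifluoromethyl group on C7 and a hydrogen on C4, all in `COC(=O)[N-:5]/[N+:3](C)=[N:6]/C.FC(F)(F)[C:7]#[CH:4]>>COC(=O)[N:5]1[N:3](C)[N:6](C)[C:7](C(F)(F)F)=[CH:4]1`.

How are the reacting atoms joined on the left of the arrow? N5, N3 and N6 make a chain of three nitrogens. N5 carries a formal negative charge, N3 carries a formal positive charge, and N3 is joined to N6 by a double bond. In the other partner, C7 and C4 are joined by a triple bond.

Which ends meet? The chain has two ends, N5 and N6, and the triple bond has two ends, C7 and C4. On the right of the arrow N6 is bonded to C7 and N5 to C4. So the carbon with the trifluoromethyl group ends up on the nitrogen with the methyl group, and the carbon with the hydrogen ends up on the nitrogen with the methoxycarbonyl group.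

Which bonds change? Two bonds form in the same step: N6-C7 and N5-C4. N6-N3 drops to a single bond. C7-C4 drops to a double bond. N3, the middle of the chain, takes part in neither new bond and keeps its methyl group.

What does the product look like as drawn? A ring closes through N5, N3, N6, C7 and C4, and its one double bond joins C7 and C4. No atom of the product bears a formal charge. Each substituent is carried across the arrow on the atom where it began.

What lies between the two sides? At the transition state the reacting atoms form a ring of five atoms. How high is this saddle point?

Energies are electronic, at B3LYP-D3(BJ)/def2-SVP; the barrier is counted from the complex of the two partners; each number in a solvent rests on single points at the gas-phase geometries and is set against the gas phase; 0.5 kcal/mol or less counts as about the same.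

For this step the calculation gives a barrier of 14.3 kcal/mol in the gas phase.

For acetonitrile, the conductor-like model lowers the barrier by 0.3 kcal/mol; SMD lowers it by 1.3 kcal/mol: the first counts as about the same as in the gas phase.

For toluene, the conductor-like model lowers the barrier by 0.2 kcal/mol; SMD lowers it by 1.5 kcal/mol: the first counts as about the same as in the gas phase.

In the conductor-like model the barrier comes out about the same in acetonitrile and in toluene: 0.1 kcal/mol apart.

Charges are IAO charges.

The labelled atoms are the three nitrogens N5, N3 and N6 of the chain and the two carbons C7 and C4 of the triple bond; at them N6-C7 and N5-C4 form, N6-N3 drops to a single bond and C7-C4 drops to a double bond.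

The labelled atoms bear 0.21 e less charge, whatever its sign, at the transition state than at the reactant end of the path.

In every 100 steps computed alike whose labelled atoms bear over 0.10 e less charge, signs aside, at the transition state, acetonitrile in the conductor-like model lowers the barrier in 31, raises it in 33 and leaves it about the same in 36: this step belongs to the 36 with about the same barrier; in SMD acetonitrile lowers this step's barrier.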